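How high is the barrier of this step, and which of its numbers should I quote?

Start with the reaction as drawn: `O=[C:3]=[C:4](Cl)Cl.FC(F)(F)[C:7]#[C:5]C1OCCO1>>O=[C:3]1[C:4](Cl)(Cl)[C:7](C(F)(F)F)=[C:5]1C1OCCO1`. On the left, C3 carries the oxygen of the ketene and C4 carries two chlorines. In the alkyne, C7 bears the trifluoromethyl group and C5 bears the acetal carbon of a ring. That ring has five atoms, two of them oxygen. C4-C7 forms, C3-C5 forms, C4-C3 drops to a single bond, and C5-C7 drops from a triple to a double bond. As drawn, from left to right, this step is a [2+2] cycloaddition of a ketene with an alkyne to a cyclobutenone.

Your question now splits into three smaller ones. How high does the saddle point stand? Which kind of energy is being quoted? From which starting point is the height counted? Let us take them in turn, and begin by fixing a convention. Unless something else is named, barriers are counted from the separated molecules and given in electronic energy, in the gas phase, at ωB97M-V/def2-TZVP//B3LYP-D3(BJ)/def2-SVP. For this ketene and this alkyne, the calculation finds a 21.7 kcal/mol barrier above the separated molecules, in electronic energy at ωB97M-V/def2-TZVP//B3LYP-D3(BJ)/def2-SVP in the gas phase.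

Now walk through the kinds of energy, one at a time. Zero-point energy enters the count, and the step carries a 21.7 kcal/mol barrier above the separated molecules, in electronic energy with zero-point energy at ωB97M-V/def2-TZVP//B3LYP-D3(BJ)/def2-SVP in the gas phase. The enthalpy of activation is the enthalpy difference between the transition state and the starting point of the count. For this step, that quantity is a 21.5 kcal/mol barrier above the separated molecules, in enthalpy at ωB97M-V/def2-TZVP//B3LYP-D3(BJ)/def2-SVP in the gas phase. What happens when we pass to free energy? Next comes a 34.7 kcal/mol barrier above the separated molecules, in free energy (harmonic, 1 atm) at ωB97M-V/def2-TZVP//B3LYP-D3(BJ)/def2-SVP in the gas phase. The same passage can be followed at the geometry level: at B3LYP-D3(BJ)/def2-SVP in the gas phase, free energy (harmonic, 1 atm) in place of electronic energy raises the barrier, counted from the separated molecules, by 13.0 kcal/mol. The treatment of the low modes is the next thing to vary, and here the step shows a 35.7 kcal/mol barrier above the separated molecules, in free energy (low modes after Grimme, 1 atm) at ωB97M-V/def2-TZVP//B3LYP-D3(BJ)/def2-SVP in the gas phase. Then the standard state changes. The harmonic treatment now stands at a 32.8 kcal/mol barrier above the separated molecules, in free energy (harmonic, 1 M) at ωB97M-V/def2-TZVP//B3LYP-D3(BJ)/def2-SVP in the gas phase. The treatment after Grimme stands at a 33.9 kcal/mol barrier above the separated molecules, in free energy (low modes after Grimme, 1 M) at ωB97M-V/def2-TZVP//B3LYP-D3(BJ)/def2-SVP in the gas phase.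

All of these start from the separated molecules. Two partners can also meet in a complex, and the count can start there instead. From that zero, the step carries a 27.6 kcal/mol barrier above the complex of the two partners, in electronic energy at ωB97M-V/def2-TZVP//B3LYP-D3(BJ)/def2-SVP in the gas phase. In free energy, the same zero gives a 27.8 kcal/mol barrier above the complex of the two partners, in free energy (harmonic, 1 atm) at ωB97M-V/def2-TZVP//B3LYP-D3(BJ)/def2-SVP in the gas phase. How far apart do the two zeros lie at the geometry level? Counted from the complex of the two partners the barrier in electronic energy at B3LYP-D3(BJ)/def2-SVP in the gas phase is 10.0 kcal/mol higher than counted from the separated molecules. One caution: in a basis of this size each partner borrows the other's basis functions once the two are close, which lowers the complex and the transition state by a few kcal/mol against the separated molecules (basis-set superposition).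

Where does the step lead? The path shows a reaction energy of -50.4 kcal/mol between the minima at the two ends of the path, in electronic energy at B3LYP-D3(BJ)/def2-SVP in the gas phase. The step shows a reaction energy of -51.4 kcal/mol between the minima at the two ends of the path, in electronic energy at ωB97M-V/def2-TZVP//B3LYP-D3(BJ)/def2-SVP in the gas phase.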